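Student: What happens to this reaction when the carbon of the carbonyl partner carries a methyl group where a hydrogen stood?

Tutor: Start with the bonds that change in `C1CCC([NH2+:8][BH3-:2])C1.[CH2:9]=[O:5]>>C1CCC([NH:8][BH2:2])C1.[CH3:9][OH:5]`: H8-O5 and H2-C9 form, H8-N8 and B2-H2 break, and C9-O5 drops to a single bond. Read it as two hydrogens crossing over: H8 moves from N8 to O5, and H2 moves from B2 to C9. In `[BH3-:2][NH2+:8]C1CCCC1`, N8 carries H8 and a ring of five carbons, and B2 carries H2. That molecule stays the same in both members. The one change lies in its partner: `[CH2:9]=[O:5]` in the hydrogen member, `C[CH:9]=[O:5]` in the methyl member. The group that varies stands directly on C9, a reacting atom that receives H2 and stays bonded to O5.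

Three questions are open. What does that group do to the barrier? What happens at the transition state, bond by bond and at C9? Where does the step end?

For the energies, what follows is electronic energy at ωB97M-V/def2-TZVP on geometries from B3LYP-D3(BJ)/def2-SVP in the gas phase wherever nothing else is named, with each barrier counted from the separated molecules. Now the barrier itself: going from the hydrogen member to the methyl member raises the barrier in electronic energy above the separated molecules at ωB97M-V/def2-TZVP//B3LYP-D3(BJ)/def2-SVP in the gas phase by 3.3 kcal/mol, from 2.4 kcal/mol to 5.7 kcal/mol.

Turn to the transition states of the two members and compare them bond by bond. Charges are IAO charges and bond orders are Wiberg bond orders in the IAO basis, at B3LYP-D3(BJ)/def2-SVP. Where on the path do they stand? The transition state is early in both members.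

The group stands on C9. The bond to ask about next is H2-C9, set against the other new bond, H8-O5. At the transition state of the hydrogen member, H8-O5 is less advanced than H2-C9, and H2-C9 is further along than H8-O5 at the transition state of the methyl member. H2 also has a bond to break. How does B2-H2 stand beside H2-C9? At the transition state of the hydrogen member, B2-H2 and H2-C9 are about equally far along, and at the transition state of the methyl member, B2-H2 and H2-C9 are about equally far along. Then comes the breaking bond at the other hydrogen. Where does H8-N8 stand beside B2-H2? At the transition state of the hydrogen member, B2-H2 is further along than H8-N8, and at the transition state of the methyl member, B2-H2 is further along than H8-N8. H8 has its own pair of bonds, one breaking and one forming. How do H8-O5 and H8-N8 compare? At the transition state of the hydrogen member, H8-O5 and H8-N8 are about equally far along, and at the transition state of the methyl member, H8-O5 and H8-N8 are about equally far along.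

Now lay the two members side by side, atom by atom and bond by bond. The two members are about the same in the share of its change in bond order that H8-O5 has made, the share of its change in bond order that H2-C9 has made, the share of its change in bond order that H8-N8 has made, the share of its change in bond order that B2-H2 has made, the charge on H8, the charge on N8, the charge on B2, the charge on H2 and the charge on O5, all at the transition state. The remaining reacting atom is C9, the one that bears the group. What charge does it carry in each member? The charge on C9 at the transition state of the hydrogen member, 0.05 e, is more negative than that at the transition state of the methyl member, 0.19 e.

Then the end of the step, with `BNC1CCCC1` formed in both members, alongside `CO` in the hydrogen member and `CCO` in the methyl member. The reaction energy in electronic energy between the separate, relaxed molecules of the two sides at ωB97M-V/def2-TZVP//B3LYP-D3(BJ)/def2-SVP in the gas phase for the hydrogen member, -26.5 kcal/mol, is lower than that for the methyl member, -20.8 kcal/mol.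

One comparison of the two barriers remains. The barrier in electronic energy above the separated molecules at B3LYP-D3(BJ)/def2-SVP in the gas phase for the methyl member, -0.6 kcal/mol, is higher than that for the hydrogen member, -4.0 kcal/mol.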